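`N#CC[N:6]=[N+:5]=[N-:8].COB(OC)[CH:1]=[CH2:7]`

Bonds to make: N6-C7 and N8-C1, in this step: `N#CC[N:6]=[N+:5]=[N-:8].COB(OC)[CH:1]=[CH2:7]>>COB(OC)[C@H:1]1[N:8]=[N:5][N:6](CC#N)[CH2:7]1`. As drawn, from left to right, this step is a 1,3-dipolar cycloaddition of an azide to an alkene.

The azide is `N#CC[N:6]=[N+:5]=[N-:8]`. Its three nitrogens run N6, N5, N8 in a chain, with N5 drawn with a formal plus charge and N8 with a formal minus charge. N6 is the inner end of that chain: it carries a methylene group, and that methylene carries the cyano group. The whole substituent on the azide is a cyanomethyl group, and N8 is the bare terminal nitrogen with nothing else on it.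

The alkene is `[CH2:7]=[CH:1]B(OC)OC`. Its double bond is C1-C7. C1 carries one hydrogen and a boron atom, and that boron carries two methoxy groups. C7 is the methylene end, with two hydrogens and no substituent.

Pairing as drawn: N6, the nitrogen with the cyanomethyl group, goes to C7, the methylene end, and N8, the terminal nitrogen, goes to C1, the carbon with boron on it. Nothing breaks outright. N6-N5 drops to a single bond. C7-C1 drops to a single bond. N5-N8 is drawn as a double bond on both sides of the arrow. The cyano group, the boron and its methoxy groups take no part in the list of changing bonds.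

The product is `COB(OC)[C@@H:1]1[CH2:7][N:6](CC#N)[N:5]=[N:8]1`: new is a five-membered ring of three nitrogens and two carbons, closed by N6-C7 and N8-C1. C1 now bears N8, its boron group and a hydrogen, and is a stereocentre as drawn; C7 is a ring methylene on N6; N6 keeps the cyanomethyl group; the formal charges are gone.

Both barriers are electronic energies in the gas phase, counted from the separated molecules, on geometries from B3LYP-D3(BJ)/def2-SVP. From B3LYP-D3(BJ)/def2-SVP to B3LYP-D3(BJ)/def2-TZVP this step's barrier goes from 7.8 kcal/mol to 11.7 kcal/mol: by +3.9 kcal/mol. The class's own record, 443 steps computed alike: a median move of +4.2 kcal/mol, eight of ten from +3.4 kcal/mol to +5.3 kcal/mol: this step lies inside that span. A next step of this class computed alike: its barrier at B3LYP-D3(BJ)/def2-SVP plus the class's median, give or take 1.1 kcal/mol, is what to expect at B3LYP-D3(BJ)/def2-TZVP: it held in eight of ten or more of these steps. This step's own sum, 12.0 kcal/mol, misses its barrier at B3LYP-D3(BJ)/def2-TZVP by 0.3 kcal/mol: within the allowance.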